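Look at the two molecules you start from, `O=[C:7]=[CH:5]Br` and `[O:8]=[CH:4]C(F)(F)F`, and ask what sits on the atoms that will react. In the ketene, C5 carries a bromine and a hydrogen, and it is double-bonded to C7. C7 in turn carries the ketene oxygen by a second double bond. In the aldehyde, C4 carries a trifluoromethyl group and a hydrogen, and it is double-bonded to O8.

What has to happen? You can read it from the labelled reaction, `O=[C:7]=[CH:5]Br.FC(F)(F)[CH:4]=[O:8]>>O=[C:7]1[C@H:5](Br)[C@H:4](C(F)(F)F)[O:8]1`. C5-C4 forms and C7-O8 forms, while C5-C7 drops to a single bond and C4-O8 drops to a single bond. The product is a lactone with a four-membered ring.

Where, then, is the fork? Both paths involve the same four bonds, and you tell them apart by name. The cis lactone path ends in `O=[C:7]1[O:8][C@@H:4](C(F)(F)F)[C@H:5]1Br`, and the trans lactone path ends in `O=[C:7]1[O:8][C@@H:4](C(F)(F)F)[C@@H:5]1Br`. Compare the two products and you find the same connections and one changed centre, C5.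

What might you expect from the structures alone? The forecaster reasoned that bromine and the trifluoromethyl group would still be far apart at the transition state. It argued that the orientation of the trifluoromethyl group would decide the ordering instead. The forecaster reasoned that this group would sit anti to the hydrogen on C5 rather than to the bromine. The forecaster thought that the cis arrangement would also keep the electron-poor C4 close to the soft bromine, and that this contact would stabilise C4 during bond formation. The forecaster expected that the cis lactone path would have the lower barrier.

Unless something else is named, an energy here is an electronic energy at ωB97M-V/def2-TZVP on geometries from B3LYP-D3(BJ)/def2-SVP in the gas phase, and a barrier is counted from the separated molecules. The blind forecast that the cis lactone path would have the lower barrier does not hold: the barrier in electronic energy above the separated molecules at ωB97M-V/def2-TZVP//B3LYP-D3(BJ)/def2-SVP in the gas phase on the cis lactone path, 16.7 kcal/mol, and that on the trans lactone path, 16.8 kcal/mol, are about the same.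

How far apart is that, exactly? The barrier in electronic energy above the separated molecules at ωB97M-V/def2-TZVP//B3LYP-D3(BJ)/def2-SVP in the gas phase of the trans lactone path and that of the cis lactone path lie 0.1 kcal/mol apart, which counts as about the same. Which path do you name, then? The cis lactone path and the trans lactone path lie too close to name a winner.

What do the transition states add? To follow the bonds you need one convention: by bond order is meant the Wiberg bond order in the IAO basis, at B3LYP-D3(BJ)/def2-SVP. Where on the path do these structures stand? The transition state is early in both paths. Compare the progress of the bonds next. The two paths are about the same in the mean share of their change in bond order that the two forming bonds have made, the share of its change in bond order that C5-C4 has made and the share of its change in bond order that C7-O8 has made, all at the transition state.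

What differs, then? Take the two forming bonds, C5-C4 and C7-O8, and ask how evenly they move. Here you find that the synchronicity at the transition state of the trans lactone path, 0.79, is larger than that at the transition state of the cis lactone path, 0.69. For the cis lactone path the calculation also ranks the two bonds: at the transition state of the cis lactone path, C5-C4 is further along than C7-O8.

Now leave the transition states and go on to the products. What do the two lactones come to, measured from the separate molecules? The reaction energy in electronic energy between the separate, relaxed molecules of the two sides at ωB97M-V/def2-TZVP//B3LYP-D3(BJ)/def2-SVP in the gas phase on the trans lactone path, -40.9 kcal/mol, is lower than that on the cis lactone path, -38.8 kcal/mol.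

Last, take the barriers once more, now with the method that gave the geometries: the barrier in electronic energy above the separated molecules at B3LYP-D3(BJ)/def2-SVP in the gas phase on the cis lactone path, 13.4 kcal/mol, and that on the trans lactone path, 13.3 kcal/mol, are about the same.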